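`C[C@@H:1](C1OCCO1)[C:2](=O)[CH:7]=[N+:9]=[N-:3]>>C[C@@H:1](C1OCCO1)[CH:7]=[C:2]=O.[N:9]#[N:3]`

`CCO[C@@H:1](C)[C:2](=O)[CH:7]=[N+:9]=[N-:3]>>CCO[C@@H:1](C)[CH:7]=[C:2]=O.[N:9]#[N:3]`

Read from left to right, both reactions drawn here are of one class: each is a Wolff rearrangement.

The single change between the two structures is the group on C1: the 1,3-dioxolan-2-yl member carries a 1,3-dioxolan-2-yl group there, the ethoxy member an ethoxy group. The 1,3-dioxolan-2-yl group is a five-membered ring of three carbons and two oxygens, and both oxygens are bonded to the carbon through which the ring is attached. In the 1,3-dioxolan-2-yl member that carbon is bonded to C1; in the ethoxy member the ethoxy oxygen is bonded to C1. Each reactant is a diazo ketone. C2 is the carbonyl carbon, flanked by C1 and C7; C1 also bears a methyl group and a hydrogen, and C7 bears a hydrogen and the diazo unit, in which N9 is bonded to C7 and N3 is the terminal nitrogen. In both members C1-C7 forms, while C1-C2 and C7-N9 break. The varied group stands on the atom that forms one of these bonds and breaks another. C2-C7 rises to a double bond, and N9-N3 to a triple bond. Each member gives a ketene, in which C7 bears C1 and a hydrogen and C2 keeps its oxygen, and dinitrogen, made of N9 and N3.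

No structure is optimised anew for either level: the geometries are those of B3LYP-D3(BJ)/def2-SVP; two barriers that lie 1.0 kcal/mol or less apart count as too close to call; either member's barrier starts from the reactant at its lowest located minimum; every barrier below is an electronic energy in the gas phase.

At B3LYP-D3(BJ)/def2-SVP one finds a barrier of 43.2 kcal/mol for the 1,3-dioxolan-2-yl member and of 44.9 kcal/mol for the ethoxy member; the gap is 1.7 kcal/mol, and the lower barrier is the 1,3-dioxolan-2-yl member's.

For the 1,3-dioxolan-2-yl member the barrier at ωB97M-V/def2-TZVP is 31.6 kcal/mol, for the ethoxy member it is 38.2 kcal/mol: the 1,3-dioxolan-2-yl member has the lower barrier, by 6.6 kcal/mol.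

From B3LYP-D3(BJ)/def2-SVP to ωB97M-V/def2-TZVP the 1,3-dioxolan-2-yl member's barrier moves by -11.6 kcal/mol and the ethoxy member's by -6.7 kcal/mol; taken as the ethoxy member's barrier less the 1,3-dioxolan-2-yl member's, the gap is +1.7 kcal/mol at B3LYP-D3(BJ)/def2-SVP and +6.6 kcal/mol at ωB97M-V/def2-TZVP, a move of 4.9 kcal/mol.

Over 65 counted pairs, made of 69 reactions of this class, a single barrier moves by a median of 10.3 kcal/mol, the gap of a pair by a median of 1.4 kcal/mol, signs left aside; eight of ten gaps stay within 2.6 kcal/mol; 24 of the pairs have a gap that is called at B3LYP-D3(BJ)/def2-SVP: at ωB97M-V/def2-TZVP the order is kept in 18 of these, turned round in 1 and too close to call in 5; this pair is among those counted.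

Turning to a further pair of the class, the gap at B3LYP-D3(BJ)/def2-SVP stands for the gap at ωB97M-V/def2-TZVP, give or take 2.6 kcal/mol in eight cases of ten; against a gap's 1.4 kcal/mol, a barrier's own median move is 10.3 kcal/mol: twice as much or more; the 2.6 kcal/mol comes from the spread of the gaps' moves and says nothing of the error of either level.

This pair's own move of the gap, 4.9 kcal/mol, lies beyond the 2.6 kcal/mol that covers eight cases of ten; and the order stands: the lower barrier is the 1,3-dioxolan-2-yl member's at B3LYP-D3(BJ)/def2-SVP and at ωB97M-V/def2-TZVP.

How often such an estimate holds was counted on some computed cases of the class; for further cases it may hold less often.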